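`CC(C)[CH2:3][C@@H:9](C)[N+:6](C)(C)[O-:5]`

We change one group on C9 and nothing else: an isobutyl group in `CC(C)[CH2:3][C@@H:9](C)[N+:6](C)(C)[O-:5]`, a cyanomethyl group in `C[C@@H:9]([CH2:3]C#N)[N+:6](C)(C)[O-:5]`. Let us draw the rest once. C9 also carries a methyl group and the positively charged nitrogen N6, with its two methyl groups and its oxygen O5. In both members the same bonds are at stake: H3-C3 breaks, C9-N6 breaks, H3-O5 forms, and C3-C9 rises to a double bond. The varied group sits on C9, an atom that loses a bond, and its methylene carbon C3 is itself a reacting atom. In the isobutyl member C3 bears an isopropyl group, in the cyanomethyl member a cyano group.

What happens to the barrier when we swap this group? Which of the changing bonds answers to the swap, and how far? Where does the step end in each member?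

A note for the board: what follows is electronic energy at ωB97M-V/def2-TZVP on geometries from B3LYP-D3(BJ)/def2-SVP in the gas phase wherever nothing else is named, with each barrier counted from the reactant at its lowest located minimum. In the calculation, going from the cyanomethyl member to the isobutyl member raises the barrier in electronic energy above the reactant at its lowest located minimum at ωB97M-V/def2-TZVP//B3LYP-D3(BJ)/def2-SVP in the gas phase by 11.7 kcal/mol, from 16.3 kcal/mol to 28.0 kcal/mol.

Now we look at each saddle point, bond by bond. The group stands on C9. Our next bond to ask about is C9-N6. C9-N6 at the transition state of the cyanomethyl member, 1.75 Å, is shorter than that bond at the transition state of the isobutyl member, 2.15 Å. How far has that bond come? For this we use bond orders: by bond order is meant the Wiberg bond order in the IAO basis, at B3LYP-D3(BJ)/def2-SVP. The share of its change in bond order that C9-N6 has made at the transition state of the isobutyl member, 58%, is larger than that at the transition state of the cyanomethyl member, 25%.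

Then we move along the group to C3, the carbon that gives up H3. H3-C3 at the transition state of the cyanomethyl member, 1.47 Å, is longer than that bond at the transition state of the isobutyl member, 1.30 Å, and the share of its change in bond order that H3-C3 has made at the transition state of the cyanomethyl member, 58%, is larger than that at the transition state of the isobutyl member, 47%. Then we turn to O5, the atom that receives H3. H3-O5 at the transition state of the cyanomethyl member, 1.17 Å, is shorter than that bond at the transition state of the isobutyl member, 1.30 Å, and the share of its change in bond order that H3-O5 has made at the transition state of the cyanomethyl member, 56%, is larger than that at the transition state of the isobutyl member, 46%.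

How do the bonds stand against one another inside each structure? At the transition state of the cyanomethyl member, H3-C3 and H3-O5 are about equally far along, and at the transition state of the cyanomethyl member, H3-O5 is further along than C9-N6. At the transition state of the isobutyl member, H3-C3 and H3-O5 are about equally far along. Along the path, the transition state is central in both members.

For the two ends of the step, the calculation finds that the reaction energy in electronic energy between the separate, relaxed molecules of the two sides at ωB97M-V/def2-TZVP//B3LYP-D3(BJ)/def2-SVP in the gas phase for the cyanomethyl member, 5.0 kcal/mol, and that for the isobutyl member, 6.0 kcal/mol, are about the same. The calculation also has a second pair of barriers: the barrier in electronic energy above the reactant at its lowest located minimum at B3LYP-D3(BJ)/def2-SVP in the gas phase for the isobutyl member, 17.9 kcal/mol, is higher than that for the cyanomethyl member, 11.5 kcal/mol.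

Does the barrier go along with the C9-N6 distance here?

In this pair the lower barrier in electronic energy above the reactant at its lowest located minimum at ωB97M-V/def2-TZVP//B3LYP-D3(BJ)/def2-SVP in the gas phase goes with the shorter C9-N6 distance at the transition state.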